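Which bonds does the step `CO[c:8]1o[cH:3][cH:1][cH:7]1.CC(=O)/[CH:2]=[CH:9]/Cl>>CO[C@@:8]12O[C@@H:3]([CH:1]=[CH:7]1)[C@@H:2](C(C)=O)[C@@H:9]2Cl` make and break, and what stands on each side of it? Two new bonds have to be made, C8-C9 and C3-C2, and no pair of bonded atoms comes apart. As drawn, from left to right, this step is a Diels-Alder reaction. The first molecule is a furan, a five-membered ring of oxygen, C8, C7, C1 and C3, with a methoxy group on C8. The second is a chain ketone, with an acetyl group on C2 and a chlorine on C9, trans across the double bond C9-C2. The product is one bicyclic molecule: a six-membered carbon ring through C8, C7, C1, C3, C2 and C9, bridged between C8 and C3 by the furan oxygen. In it C8-C7 drops to a single bond, C1-C3 drops to a single bond and C9-C2 drops to a single bond, while C7-C1 rises to a double bond. C8 carries the methoxy group and the bridging oxygen, C3 the bridging oxygen and one hydrogen, C2 the acetyl group and one hydrogen, C9 the chlorine and one hydrogen. The drawing fixes a configuration at each of C8, C3, C2 and C9. Reaction energies are differences between the separate, relaxed molecules of the two sides; one set of geometries, optimised at B3LYP-D3(BJ)/def2-SVP, serves both levels; the energies are electronic, in the gas phase. At B3LYP/def2-SVP this step's reaction energy is -0.4 kcal/mol; at B3LYP-D3(BJ)/def2-SVP it is -10.6 kcal/mol: the reaction energy shifts by -10.2 kcal/mol. In this class, with 4,069 steps counted, the median shift is -9.3 kcal/mol and eight of ten fall between -11.3 kcal/mol and -7.7 kcal/mol; this step is among those counted and lies inside that span. Given a further step of the class, the class's rule gives that step's reaction energy at B3LYP-D3(BJ)/def2-SVP as the one at B3LYP/def2-SVP less 9.3 kcal/mol, with a margin of 2.0 kcal/mol (how far that span reaches from its median); that margin is on the change of level alone. For this step the rule yields -0.4 kcal/mol less 9.3 kcal/mol, that is -9.7 kcal/mol, where B3LYP-D3(BJ)/def2-SVP gives -10.6 kcal/mol, a gap of 0.9 kcal/mol, inside the margin.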